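`[H]/N=C(/N)[CH2:5][CH:7](N)[C-:8]=[NH2+:6]`

A: When the methylene carbon C5 of `[H]/N=C(/N)[CH2:5][CH:7](N)[C-:8]=[NH2+:6]` moves from C7 to C8, how far has it let go of one carbon and taken hold of the other at the saddle point?

B: Start from the drawing. What is bonded to what?

A: C5 carries the amidine group and is bonded to C7. C7 bears an amino group and a hydrogen, and its other neighbour is C8. C8 is drawn with a negative formal charge and a double bond to N6, which is drawn with the positive charge. In the product `[H]/N=C(/N)[CH2:5]/[C:8]([NH2:6])=[CH:7]/N` the methylene group sits on C8.

B: So which bonds change?

A: C5-C8 forms and C5-C7 breaks. As drawn, C8-N6 drops to a single bond and C8-C7 rises to a double bond. The formal charges are gone in the product.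

B: C5, C7 and C8 are then the core of the reacting set, a ring of three atoms. Where does C5 stand between its two partners at the top?

A: The calculation places it so that C5-C8 at the transition state, 2.10 Å, and C5-C7, 2.08 Å, are about the same. For reference, the starting structure has C5-C7 at 1.55 Å at the reactant end of the path, and the migration ends with C5-C8 at 1.50 Å at the product end of the path.

B: Distances are one measure. What do the bond orders say about each contact?

A: A word on definitions: bond orders are Wiberg bond orders in the IAO basis and charges are IAO charges. The calculation gives a bond order of 0.41 for C5-C7 at the transition state and a bond order of 0.36 for C5-C8. In terms of progress, C5-C7 stands at 58% of its change in bond order, while C5-C8 stands at 35% of its change in bond order.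

B: Which of the two has come further, then?

A: By the calculation, at the transition state, C5-C7 is further along than C5-C8.

B: And the two bonds that only change order?

A: The calculation finds a bond order of 1.35 for C8-N6 at the transition state and a bond order of 1.29 for C8-C7.

B: Does the migrating carbon pick up charge on the way?

A: The calculation gives C5 with a charge of -0.26 e at the reactant end of the path and C5 with a charge of -0.32 e at the transition state.

B: Where between reactant and product does the saddle point lie, and is there any stop along the way?

A: According to the calculation, the transition state is central, and the path has a single stage.

B: Now the energies. What is the convention?

A: For these, what follows is electronic energy at B3LYP-D3(BJ)/def2-SVP in the gas phase wherever nothing else is named, with each barrier counted from the minimum at the reactant end of the path.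

B: How high is the climb?

A: The calculation gives a barrier of 32.7 kcal/mol in electronic energy above the minimum at the reactant end of the path at B3LYP-D3(BJ)/def2-SVP in the gas phase.

B: And where does the step end?

A: The calculation gives a reaction energy of -35.4 kcal/mol in electronic energy between the minima at the two ends of the path at B3LYP-D3(BJ)/def2-SVP in the gas phase.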